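Student: What happens to these two molecules as the ring closes, and how high is the barrier?

Tutor: Start with the drawing, `[CH:7]#[N+:6][NH-:2].C/[N:5]=[CH:8]/CC(F)(F)F>>C[N:5]1[CH:7]=[N:6][NH:2][C@H:8]1CC(F)(F)F`. Partner A is `[CH:7]#[N+:6][NH-:2]`, which bears N2, N6 and C7, and partner B is `C/[N:5]=[CH:8]/CC(F)(F)F`, which bears N5 and C8. In partner A, C7 carries one hydrogen and is triply bonded to N6, which bears a formal positive charge; next to N6 stands N2, with one hydrogen and a formal negative charge. In partner B, N5 carries a methyl group and is double-bonded to C8, while C8 carries one hydrogen and a methylene group that leads on to the trifluoromethyl group.

The step drawn here, read from left to right, is a 1,3-dipolar cycloaddition of a nitrile imine to an imine.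

Now compare the two sides. Two new bonds have to form, C7-N5 and N2-C8. N5-C8 drops to a single bond, and the triple bond C7-N6 becomes a double bond. The product is a five-membered ring. So ask: do the two new bonds grow at one pace, and which has come further at the saddle point?

The optimised saddle point has 2.03 Å for C7-N5 and 2.69 Å for N2-C8 at the transition state. The closed ring has C7-N5 at 1.40 Å at the product end of the path and N2-C8 at 1.48 Å. The charges are IAO charges and the bond orders are of Wiberg's kind, in the IAO basis, at B3LYP-D3(BJ)/def2-SVP. In those terms the saddle point shows C7-N5 with a bond order of 0.34 at the transition state and N2-C8 with a bond order of 0.12. Where does that place it between the two ends? The two forming bonds have made 20% of their change in bond order on average, and the saddle point is early. And the sequence? Along the path C7-N5 changes before N2-C8, and the path runs in two stages through a single transition state, with no minimum between them.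

Which partner gives electrons on the way there? Partner B has given up 0.10 e of charge at the transition state, and partner A has taken up 0.10 e of charge at the transition state.

Now for the energies, and first their convention: what follows is free energy (low modes after Grimme, 1 atm) at ωB97X-D/def2-SVP on geometries from B3LYP-D3(BJ)/def2-SVP in the gas phase wherever nothing else is named, with each barrier counted from the separated molecules. How high is the climb? The calculation gives a barrier in free energy (low modes after Grimme, 1 atm) above the separated molecules at ωB97X-D/def2-SVP//B3LYP-D3(BJ)/def2-SVP in the gas phase that comes to 17.3 kcal/mol. What does it cost to bend each partner into shape? Here the electronic distortion energy of partner A at B3LYP-D3(BJ)/def2-SVP in the gas phase, 12.2 kcal/mol, is larger than that of partner B, 2.4 kcal/mol. Set against this stands an electronic interaction energy of -12.7 kcal/mol between the two distorted partners at the transition state at B3LYP-D3(BJ)/def2-SVP in the gas phase. And where does the step end? It ends with a reaction energy of -48.5 kcal/mol in free energy (low modes after Grimme, 1 atm) between the separate, relaxed molecules of the two sides at ωB97X-D/def2-SVP//B3LYP-D3(BJ)/def2-SVP in the gas phase. For steps of this kind the more reliable ωB97M-V/def2-TZVP puts the reaction energy about 6 kcal/mol higher than ωB97X-D/def2-SVP does, which would make it about -42 kcal/mol in free energy for this step.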